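The diene `CS(=O)(=O)/[CH:4]=[CH:2]/[CH:5]=[CH2:1]` carries a methylsulfonyl group on its terminus C4, which is bonded to C2, whereas the other terminus, C1, is a methylene end bonded to C5. The aldehyde `c1coc(C[CH:9]=[O:6])c1` has O6 doubly bonded to C9, and C9 bears a furylmethyl arm. Two bonds must form between the diene termini and the carbonyl group, closing a six-membered ring, and the atoms can pair in two ways. The meta pairing is drawn as `CS(=O)(=O)/[CH:4]=[CH:2]/[CH:5]=[CH2:1].c1coc(C[CH:9]=[O:6])c1>>CS(=O)(=O)[C@@H:4]1[CH:2]=[CH:5][CH2:1][C@@H:9](Cc2ccco2)[O:6]1`: C1-C9 and C4-O6 form. The ortho pairing is drawn as `CS(=O)(=O)/[CH:4]=[CH:2]/[CH:5]=[CH2:1].c1coc(C[CH:9]=[O:6])c1>>CS(=O)(=O)[C@H:4]1[CH:2]=[CH:5][CH2:1][O:6][C@H:9]1Cc1ccco1`: C4-C9 and C1-O6 form. In both pairings C2-C5 rises to a double bond, while C2-C4, C1-C5 and C9-O6 each drop to a single bond. Each pairing comes in an exo and an endo form, which gives four paths: exo meta, endo ortho, exo ortho and endo meta.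

From the structures the forecaster reasoned that the sulfonyl group would pull electron density out of the diene. The forecaster judged that C1 would be the end open to an oxygen lone pair and that C4 would be the carbon able to carry negative charge. The forecaster expected the aldehyde to be polarized the opposite way, with oxygen rich and carbon poor. The forecaster thought that the ortho pairing of O6 with C1 and C9 with C4 would be matched and that the meta pairing would be a mismatch with raised barriers. The forecaster argued that tucking the furylmethyl arm into the endo arrangement would cost energy and that exo should lie below endo within each pairing.

Unless something else is named, barriers are counted from the separated molecules and given in electronic energy, in the gas phase, at ωB97M-V/def2-TZVP//B3LYP-D3(BJ)/def2-SVP. The blind forecast that the barriers would rise in the order the exo ortho path, the endo ortho path, the exo meta path and the endo meta path does not hold: in rising order of the barrier in electronic energy above the separated molecules at ωB97M-V/def2-TZVP//B3LYP-D3(BJ)/def2-SVP in the gas phase: the exo ortho path, 20.9 kcal/mol, and the endo ortho path, 21.4 kcal/mol, about the same; the endo meta path, 22.7 kcal/mol; the exo meta path, 23.8 kcal/mol.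

The reacting atoms form a ring of six atoms at each transition state. By bond order is meant the Wiberg bond order in the IAO basis, at B3LYP-D3(BJ)/def2-SVP. The exo meta path shows lengths of 2.02 Å for C1-C9 and 2.03 Å for C4-O6 at the transition state of the exo meta path. There C1-C9 stands at 50% of its change in bond order, and C4-O6 stands at 36% of its change in bond order. The endo ortho path has lengths of 2.08 Å for C4-C9 and 1.95 Å for C1-O6 at the transition state of the endo ortho path. Here C4-C9 stands at 47% of its change in bond order, and C1-O6 stands at 42% of its change in bond order. The exo ortho path comes to lengths of 2.17 Å for C4-C9 and 1.93 Å for C1-O6 at the transition state of the exo ortho path. At this point C4-C9 stands at 41% of its change in bond order, and C1-O6 stands at 44% of its change in bond order. At the transition state of the exo ortho path, C1-O6 and C4-C9 are about equally far along. The endo meta path shows lengths of 1.95 Å for C1-C9 and 2.12 Å for C4-O6 at the transition state of the endo meta path. In this structure C1-C9 stands at 53% of its change in bond order, and C4-O6 stands at 31% of its change in bond order. C1-C9 is further along than C4-O6 at the transition state of the endo meta path. The transition state is central in all four paths.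

The products come next. The exo meta path has a reaction energy on the exo meta path of -33.3 kcal/mol in electronic energy between the separate, relaxed molecules of the two sides at ωB97M-V/def2-TZVP//B3LYP-D3(BJ)/def2-SVP in the gas phase. The endo ortho path has a reaction energy on the endo ortho path of -30.5 kcal/mol in electronic energy between the separate, relaxed molecules of the two sides at ωB97M-V/def2-TZVP//B3LYP-D3(BJ)/def2-SVP in the gas phase. The exo ortho path has a reaction energy on the exo ortho path of -30.9 kcal/mol in electronic energy between the separate, relaxed molecules of the two sides at ωB97M-V/def2-TZVP//B3LYP-D3(BJ)/def2-SVP in the gas phase. The endo meta path has a reaction energy on the endo meta path of -29.6 kcal/mol in electronic energy between the separate, relaxed molecules of the two sides at ωB97M-V/def2-TZVP//B3LYP-D3(BJ)/def2-SVP in the gas phase.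

Back at the transition states, the four barriers span a range of 2.9 kcal/mol between the lowest and the highest value of the barrier in electronic energy above the separated molecules at ωB97M-V/def2-TZVP//B3LYP-D3(BJ)/def2-SVP in the gas phase in the series. Across the two exo paths, the barrier in electronic energy above the separated molecules at ωB97M-V/def2-TZVP//B3LYP-D3(BJ)/def2-SVP in the gas phase of the exo ortho path lies 2.9 kcal/mol below that of the exo meta path. Across the pairings, the barrier in electronic energy above the separated molecules at ωB97M-V/def2-TZVP//B3LYP-D3(BJ)/def2-SVP in the gas phase of the endo meta path lies 1.8 kcal/mol above that of the exo ortho path. For the two ortho paths, the barrier in electronic energy above the separated molecules at ωB97M-V/def2-TZVP//B3LYP-D3(BJ)/def2-SVP in the gas phase of the exo ortho path and that of the endo ortho path lie 0.5 kcal/mol apart, which counts as about the same. The exo ortho path and the endo ortho path lie too close to name a winner.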